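`CC(C)(C)O[C:7]([O:1][CH2:8][CH:5]=[CH2:9])=[CH2:6]`

On C7 sit the oxygen of a tert-butoxy group, the oxygen O1 and the doubly bonded methylene carbon C6, so C7 carries two oxygens and no hydrogen. O1 is bonded to C8, a methylene carbon, and C8 is bonded to C5, a carbon with one hydrogen that is doubly bonded to the terminal methylene carbon C9. The tert-butoxy group is the one substituent on the reacting atoms; C5, C6, C8 and C9 otherwise carry hydrogens alone. The reaction as drawn is `CC(C)(C)O[C:7]([O:1][CH2:8][CH:5]=[CH2:9])=[CH2:6]>>CC(C)(C)O[C:7](=[O:1])[CH2:6][CH2:9][CH:5]=[CH2:8]`. As drawn, from left to right, this step is a Claisen-type [3,3]-sigmatropic rearrangement of an allyl vinyl or allyl aryl ether, sulfide or amine. The reacting chain runs C6, C7, O1, C8, C5, C9, with a carbon-carbon double bond at each of its two ends. Those ends, C6 and C9, are the atoms that join: C6-C9 forms as a new carbon-carbon single bond. In the middle of the chain, O1-C8 breaks, and the allyl unit parts from oxygen. In the same step, C7-O1 rises to a double bond and C6-C7 drops to a single bond, while C8-C5 rises to a double bond and C5-C9 drops to a single bond. One bond thus forms and one breaks, and the four others change order. At the saddle point, the reacting atoms form a ring of six atoms with a boat shape. The product is a tert-butyl ester: C7 now bears a carbonyl oxygen, C6 and C9 are neighbouring methylene carbons, and C8 is the new terminal methylene carbon of the alkene. Electronic energies in the gas phase, barriers from the reactant at its lowest located minimum; both levels on geometries from B3LYP-D3(BJ)/def2-SVP. At M06-2X/def2-TZVP this step's barrier is 28.8 kcal/mol, at ωB97M-V/def2-TZVP 27.7 kcal/mol: a move by -1.1 kcal/mol. That move has a median of -1.1 kcal/mol in its class (2,091 steps computed alike) and runs from -1.6 kcal/mol to -0.2 kcal/mol in eight of ten: this step lies inside that span. Add the class's median to a barrier at M06-2X/def2-TZVP: in eight of ten or more of these steps the sum lay within 0.9 kcal/mol of the barrier at ωB97M-V/def2-TZVP; on a next step of the class allow for as much. Tried on this step: 27.7 kcal/mol expected, 27.7 kcal/mol found at ωB97M-V/def2-TZVP: off by 0.0 kcal/mol, inside the allowance.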